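Take the two molecules as they are drawn: `N#CC[N:7]=[N+:1]=[N-:5].C[Si](C)(C)OC[C:4]#[CH:3]>>C[Si](C)(C)OC[c:4]1[n:7](CC#N)[n:1][n:5][cH:3]1`. Start on the left, with the chain N7, N1, N5. N1 carries the formal positive charge, N5 carries the formal negative charge, and N7 is the nitrogen that bears a substituent: a methylene with a cyano group on it. Now look at the other molecule. Its triple bond joins C4 and C3. C3 is the terminal carbon and bears one hydrogen. C4 bears a methylene, and the oxygen on that methylene is capped by a trimethylsilyl group.

The step drawn here, read from left to right, is a 1,3-dipolar cycloaddition of an azide to an alkyne.

Next, read the labels across the arrow. On the right N7 is joined to C4 and N5 is joined to C3, so two new bonds form, N7-C4 and N5-C3. Follow the ring round in the drawing and you pass C4, N7, N1, N5 and C3, then come back to C4. The product as drawn holds a five-membered ring of three nitrogens and two carbons. The cyano arm stays on N7, the silyl arm stays on C4, and C3 keeps its hydrogen.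

You have the atoms now, so turn to the path itself. Walking it takes two conventions. What follows is electronic energy at B3LYP-D3(BJ)/def2-SVP in the gas phase, with each barrier counted from the complex of the two partners, wherever nothing else is named. The bond orders are of Wiberg's kind, in the IAO basis.

Put your eye on the two pairs N7 with C4 and N5 with C3. At 3% of the stretch of the path in which the bonds change, the electronic energy at B3LYP-D3(BJ)/def2-SVP in the gas phase is 11.3 kcal/mol above the complex of the two partners, with N7-C4 at 2.46 Å (bond order 0.08), N5-C3 at 2.48 Å (0.08).

Where does the transition state lie? The transition state is reached at 29% of the stretch of the path in which the bonds change.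

How high is that saddle point? The calculation gives a barrier of 16.9 kcal/mol in electronic energy above the complex of the two partners at B3LYP-D3(BJ)/def2-SVP in the gas phase. Beside it stands a barrier of 21.1 kcal/mol in electronic energy above the complex of the two partners at ωB97M-V/def2-TZVP//B3LYP-D3(BJ)/def2-SVP in the gas phase.

How far have the forming bonds come at that point? At the transition state the two forming bonds stand, on average, at 21% of their change in bond order; under 40% counts as early and over 60% as late, so it is early; the per cent of the stretch measures something else, the place on the way. The path runs in one stage.

Come back to the two pairs N7 with C4 and N5 with C3. At 96% of the stretch of the path in which the bonds change, the electronic energy at B3LYP-D3(BJ)/def2-SVP in the gas phase is 56.4 kcal/mol below the complex of the two partners, with N7-C4 at 1.49 Å (bond order 1.12), N5-C3 at 1.41 Å (1.25). From the point at 96% of that stretch the energy has 13.2 kcal/mol yet to fall to the minimum at the product end of the path. The calculation finds a -69.6 kcal/mol reaction energy in electronic energy between the minima at the two ends of the path at B3LYP-D3(BJ)/def2-SVP in the gas phase.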